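The reactant `C[C:7](=[CH2:6])[C-:1](c1cccc(Cl)c1)[N+:3](C)=[CH2:8]` carries a phenyl ring on C1, with a chlorine atom meta to the attachment point, a methyl group on C7 and a methyl group on N3; the product is `C[C:7]1=[C:1](c2cccc(Cl)c2)[N:3](C)[CH2:8][CH2:6]1`. The step drawn here, read from left to right, is a 1,5-electrocyclisation of a C-vinyl azomethine ylide. In the reactant, C1 stands between C7 and N3 and holds the formal negative charge, while N3 holds the formal positive charge. N3 is double-bonded to the methylene carbon C8, and C7 is double-bonded to the methylene carbon C6, which places a methylene carbon at each end of the open chain. The product bears no formal charge and is a five-membered ring of one nitrogen atom and four carbon atoms. The new bond is C8-C6, which joins the two methylene ends and closes the ring. No bond is lost outright as drawn. C7-C6 drops to a single bond, N3-C8 drops to a single bond, and C1-C7 rises to a double bond. In the product, the phenyl ring sits on one carbon of that double bond, C1, and the methyl group on the other, C7. N3 has three single bonds, to C1, C8 and its methyl group. A reaction energy is the difference between the reactant and the product, each at its lowest located minimum; the geometries come from B3LYP-D3(BJ)/def2-SVP and stay the same at both levels; the comparison is of electronic energies in the gas phase. The reaction energy of this step is -43.5 kcal/mol at B3LYP-D3(BJ)/def2-SVP, -50.6 kcal/mol at ωB97M-V/def2-TZVP; that is a shift of -7.1 kcal/mol. Among the 169 steps counted for this class, the median shift is -6.9 kcal/mol, with eight of ten between -8.1 kcal/mol and -4.1 kcal/mol; this step, one of those counted, lies inside that span. Given a further step of the class, take 6.9 kcal/mol off its reaction energy at B3LYP-D3(BJ)/def2-SVP to estimate the one at ωB97M-V/def2-TZVP, with a margin of 2.8 kcal/mol, as far as that span reaches from the median; such a margin covers the move from one level to the other and says nothing of the error left at the second. For this step the rule yields -43.5 kcal/mol less 6.9 kcal/mol, that is -50.4 kcal/mol; the value computed at ωB97M-V/def2-TZVP is -50.6 kcal/mol; the two values lie 0.2 kcal/mol apart, inside the margin; if the 6.9 kcal/mol is left out, the gap comes to 7.1 kcal/mol.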